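`COC[C:4]#[N+:1][N-:6][CH:9]=[CH2:5]`

Two groups stand at the ends of the reacting chain: C4 bears a methoxymethyl group, a methylene carbon carrying a methoxy oxygen, and N6 bears a vinyl group, whose inner carbon C9 has one hydrogen and whose terminal carbon C5 has two. The reaction as drawn is `COC[C:4]#[N+:1][N-:6][CH:9]=[CH2:5]>>COC[C:4]1=[N:1][N:6]=[CH:9][CH2:5]1`. The step drawn here, read from left to right, is a 1,5-electrocyclisation of an N-vinyl nitrile imine. The reactant is an open chain of five atoms, running C4, N1, N6, C9, C5. C4 has no hydrogen and is joined to N1 by a triple bond. N1 carries the formal positive charge and N6 the formal negative charge, and these two nitrogens are directly bonded. N6 is joined to C9 by a single bond, and C9 is joined to C5 by a double bond. The two ends of the chain are C4 and C5, and the one bond that forms links them: C4-C5 is the new bond. No bond in the drawing breaks. C4-N1 drops to a double bond. N6-C9 rises to a double bond. C9-C5 drops to a single bond. N6-N1 is drawn as a single bond on both sides of the arrow. The product is a neutral five-membered ring of C4, N1, N6, C9 and C5, in which C5 is a ring methylene and C4 bears the methoxymethyl group. Electronic energies in the gas phase, barriers from the reactant at its lowest located minimum; both levels on geometries from B3LYP-D3(BJ)/def2-SVP. This step's barrier is 18.4 kcal/mol at B3LYP/def2-SVP and 16.7 kcal/mol at B3LYP-D3(BJ)/def2-SVP: it moves by -1.7 kcal/mol. Its class, 99 steps computed alike, has a median of -1.5 kcal/mol for that change, with eight of ten from -2.0 kcal/mol to -0.7 kcal/mol: this step lies inside that span. A next step of this class computed alike: its barrier at B3LYP/def2-SVP plus the class's median, give or take 0.8 kcal/mol, is what to expect at B3LYP-D3(BJ)/def2-SVP: it held in eight of ten or more of these steps. This step's own sum, 16.9 kcal/mol, misses its barrier at B3LYP-D3(BJ)/def2-SVP by 0.2 kcal/mol: within the allowance; with nothing added the two barriers lie 1.7 kcal/mol apart; this step is itself among the 99 steps counted.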